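The acetoxymethyl member: `CC(=O)OC[C@:4]1(C(F)(F)F)[CH2:3][C:1](=O)[O:5]1>>CC(=O)OC[C:4](C(F)(F)F)=[O:5].O=[C:1]=[CH2:3]`. The 2-methoxyphenyl member: `COc1ccccc1[C@@:4]1(C(F)(F)F)[CH2:3][C:1](=O)[O:5]1>>COc1ccccc1[C:4](C(F)(F)F)=[O:5].O=[C:1]=[CH2:3]`. The pair shown is made of two reactions of a single class: from left to right as drawn, a [2+2] cycloreversion of a beta-lactone to a ketene and a carbonyl compound each time.

Both reactions start from one molecule built on a four-membered ring of three carbons and one oxygen, and both end in two molecules. In that ring O5 is joined to C1, C1 to C3, C3 to C4, and C4 back to O5. C1 carries a carbonyl oxygen outside the ring, C3 is a methylene carbon, and C4 bears a trifluoromethyl group. On the right-hand side of each reaction stand the ketene, made of C3, C1 and that carbonyl oxygen, and a ketone in which C4 carries O5 and the trifluoromethyl group. Two bonds break, C3-C4 and O5-C1, and the ring is gone. C3-C1 rises to a double bond, and C4-O5 rises to a double bond. The one group changed is the remaining substituent on C4. In the acetoxymethyl member it is a methylene carbon bound to C4 and to the oxygen of an acetate ester; in the 2-methoxyphenyl member it is a benzene ring bound to C4 through one ring carbon, with a methoxy group on the neighbouring ring carbon. This group sits directly on C4, an atom whose bonds change, on both sides: in the ring on the left-hand side and on the ketone carbon on the right-hand side. The ketene holds no part of it.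

The reaction energies compared are electronic ones, for the gas phase; reaction energies are ranked with their signs, the more negative being the lower, and not ranked at 1.0 kcal/mol or less apart; reactants and products keep the structures optimised at B3LYP-D3(BJ)/def2-SVP, at whichever level their energy is computed; a reaction energy is, for both members, the difference between the separate, relaxed molecules of the two sides, left-hand side subtracted from right-hand side. At B3LYP/def2-SVP the reaction energy of the acetoxymethyl member is 31.4 kcal/mol and that of the 2-methoxyphenyl member 28.5 kcal/mol, so that the 2-methoxyphenyl member lies 2.9 kcal/mol lower. For the reaction energy at B3LYP-D3(BJ)/def2-SVP the calculation returns 36.4 kcal/mol for the acetoxymethyl member and 34.2 kcal/mol for the 2-methoxyphenyl member; the two differ by 2.2 kcal/mol, with the 2-methoxyphenyl member the lower. The difference, the 2-methoxyphenyl member's reaction energy less the acetoxymethyl member's, is what a formal exchange would cost or give: the 2-methoxyphenyl member's reaction forwards together with the acetoxymethyl member's backwards. The shifts from B3LYP/def2-SVP to B3LYP-D3(BJ)/def2-SVP are +5.0 kcal/mol (the acetoxymethyl member) and +5.7 kcal/mol (the 2-methoxyphenyl member); with its sign, the difference is -2.9 kcal/mol before and -2.2 kcal/mol after the change, 0.7 kcal/mol apart. From 138 reactions of this class 170 pairs were formed and counted: one reaction energy shifts by 5.2 kcal/mol and a pair's difference by 0.4 kcal/mol (median sizes); in eight pairs out of ten the difference changes by 0.7 kcal/mol at most; ranking is possible at B3LYP/def2-SVP for 134 pairs: at B3LYP-D3(BJ)/def2-SVP the ranking comes out the same in 130, opposite in none, too close to call in 4; this pair is part of that count. On a further pair from this class, no correction is applied: the difference at B3LYP/def2-SVP is taken over at B3LYP-D3(BJ)/def2-SVP, and eight times out of ten that misses by 0.7 kcal/mol or less; in 130 of the 134 ranked pairs the lower member stays the same; for a single reaction energy the median shift is 5.2 kcal/mol, two times the difference's 0.4 kcal/mol or more; what is measured is the change of level, not the error of either level. Carried over unchanged, this pair's difference would be off by 0.7 kcal/mol, within the 0.7 kcal/mol allowed; the ranking is the same both times: the 2-methoxyphenyl member lies lower at B3LYP/def2-SVP and at B3LYP-D3(BJ)/def2-SVP.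

How often such an estimate holds was counted on some computed cases of the class; for further cases it may hold less often.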